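What does the drawing fix? In `C[C:8](=[O:5])[N:3](C)[Si:9](C)(C)C` Si9 carries three methyl groups and is bonded to N3, N3 carries a methyl group as well, and C8 carries O5 and a methyl group. The other member, `C[N:3]([CH:8]=[O:5])[Si:9](C)(C)C`, has a hydrogen on C8 at that place. The methyl member runs as `C[C:8](=[O:5])[N:3](C)[Si:9](C)(C)C>>C/[C:8]([O:5][Si:9](C)(C)C)=[N:3]\C`, and the hydrogen member runs as `C[N:3]([CH:8]=[O:5])[Si:9](C)(C)C>>C/[N:3]=[CH:8]/[O:5][Si:9](C)(C)C`. In both, Si9-O5 forms and Si9-N3 breaks, while N3-C8 rises to a double bond and C8-O5 drops to a single bond. The varied group stands on C8, next to O5 and N3, the two atoms that exchange Si9.

What would one expect from the structures alone? The forecaster reasoned that a methyl group on C8 would push electron density toward O5 and make it a better donor to silicon. The forecaster argued that the methyl group should also stabilise the developing carbon-nitrogen double bond better than a hydrogen. The forecaster pictured the silyl group on the side of O5, and it reasoned that the two methyl groups would then lie close together in the reactant. It expected part of that cost to be relieved on the way to the transition state. The forecaster concluded that the methyl member would have the lower barrier, and it guessed a size for the gap.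

Barriers are counted from the reactant at its lowest located minimum; unless something else is named they are given in electronic energy, in the gas phase, at ωB97M-V/def2-TZVP//B3LYP-D3(BJ)/def2-SVP. Concerning the direction of the effect, the blind forecast that the methyl member would have the lower barrier holds: the barrier in electronic energy above the reactant at its lowest located minimum at ωB97M-V/def2-TZVP//B3LYP-D3(BJ)/def2-SVP in the gas phase for the methyl member, 15.7 kcal/mol, is lower than that for the hydrogen member, 18.8 kcal/mol. The blind forecast of 2.0 kcal/mol for the gap by which the methyl member would lie below the other, both barriers taken in electronic energy above the reactant at its lowest located minimum at ωB97M-V/def2-TZVP//B3LYP-D3(BJ)/def2-SVP in the gas phase, came out 1.1 kcal/mol too small, which counts as a hit. Stated from one member to the other, the barrier in electronic energy above the reactant at its lowest located minimum at ωB97M-V/def2-TZVP//B3LYP-D3(BJ)/def2-SVP in the gas phase of the methyl member lies 3.1 kcal/mol below that of the hydrogen member.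

A barrier alone says nothing about the geometry of the saddle point, and that has to be looked at next. Bond orders are Wiberg bond orders in the IAO basis, at B3LYP-D3(BJ)/def2-SVP. How long is Si9-O5 in each member, how long is Si9-N3, and how far has each bond come? The two members are about the same in the Si9-O5 distance, the Si9-N3 distance, the share of its change in bond order that Si9-O5 has made and the share of its change in bond order that Si9-N3 has made, all at the transition state. And where on the path does the saddle point lie? The transition state is central in both members.

Where does the step end? The reaction energy in electronic energy between the separate, relaxed molecules of the two sides at ωB97M-V/def2-TZVP//B3LYP-D3(BJ)/def2-SVP in the gas phase for the hydrogen member, 1.6 kcal/mol, and that for the methyl member, 2.6 kcal/mol, are about the same.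

One question remains for a sceptic: does the answer hang on the method used for the energies? The barrier in electronic energy above the reactant at its lowest located minimum at B3LYP-D3(BJ)/def2-SVP in the gas phase for the methyl member, 17.7 kcal/mol, is lower than that for the hydrogen member, 21.4 kcal/mol.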